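Notes to self, starting at the reactant end, where every bond is still as drawn. The two partners are `N=[C:9](N)[NH2:4]` and `C/[CH:6]=[CH:3]\O`. In the first, C9 is the central carbon, carrying three nitrogens; N4 is one of its amino groups. In the second, C6 carries the methyl group, C3 carries the hydroxyl group, and a double bond joins them. The product is `[H]/N=[C:9](/N)[CH:6](C)[CH:3](O)[NH2:4]`.

Reading off the bond changes from the drawings: C6-C9 forms, C3-N4 forms, and C9-N4 breaks. The C3-C6 bond drops to a single bond. In effect the amino group leaves C9 and ends up on C3, while C9 attaches itself to C6. The reacting atoms C9, N4, C3 and C6 make a ring of four atoms at the transition state.

Questions to carry along the path. How high is the barrier? Where along the stretch of bond changes does the transition state lie? Do the three bonds change together, or one after the other, and if so in which sequence?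

Two conventions, so I do not have to look them up again. On bonding, bond orders are Wiberg bond orders in the IAO basis and charges are IAO charges. On energies, barriers are counted from the complex of the two partners; unless something else is named they are given in electronic energy, in the gas phase, at B3LYP-D3(BJ)/def2-SVP.

Now the walk. The place to look near the reactant end is the four-atom ring: the two gaps that have to close, and the amino group's bond to C9. In the calculation, 4% into the stretch of the path in which the bonds change, the electronic energy at B3LYP-D3(BJ)/def2-SVP in the gas phase stands at 43.9 kcal/mol above the complex of the two partners; C6-C9 is 2.25 Å long (bond order 0.12), C3-N4 is 2.41 Å long (0.03), C9-N4 is 1.45 Å long (1.00).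

Next thing to look for is the top of the profile. On its position, the transition state comes at 42% of the stretch of the path in which the bonds change. By the other measure, judged by how far the bond changes have come, the transition state is central. The climb to it comes out as a 69.2 kcal/mol barrier in electronic energy above the complex of the two partners at B3LYP-D3(BJ)/def2-SVP in the gas phase. A single point on the same geometries yields a 68.8 kcal/mol barrier in electronic energy above the complex of the two partners at ωB97M-V/def2-TZVP//B3LYP-D3(BJ)/def2-SVP in the gas phase.

Then the question of sequence, taken pair by pair. For the two new bonds, along the path C3-N4 lags behind C6-C9. For the new bond to nitrogen against the old one, along the path C3-N4 changes before C9-N4. Is there any resting place between these events? The computed profile says that the path runs in one stage.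

What remains is the product end. Look at the same three distances again, and in particular at where N4 now stands relative to C3 and to C9: 97% into the stretch of the path in which the bonds change, the electronic energy at B3LYP-D3(BJ)/def2-SVP in the gas phase stands at 19.7 kcal/mol above the complex of the two partners; C6-C9 is 1.55 Å long (bond order 0.94), C3-N4 is 1.46 Å long (0.99), C9-N4 is 2.12 Å long (0.11).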